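`[CH:9]#[N+:3][S-:7].CC[C:6](C(C)(C)C)=[O:4]`

The carbonyl carbon C6 of the ketone `CC[C:6](C(C)(C)C)=[O:4]` carries an ethyl group and a tert-butyl group beside its double bond to O4. Its partner `[CH:9]#[N+:3][S-:7]` is a chain of three heavy atoms, with a single hydrogen on C9, a triple bond from C9 to N3, a formal positive charge on N3 and a formal negative charge on the end atom S7. The whole step as drawn is `[CH:9]#[N+:3][S-:7].CC[C:6](C(C)(C)C)=[O:4]>>CC[C@@:6]1(C(C)(C)C)[CH:9]=[N:3][S:7][O:4]1`. The step drawn here, read from left to right, is a 1,3-dipolar cycloaddition of a nitrile sulfide to a carbonyl group. This way round is one of two ways in which these two partners could add; calculation alone does not settle which way such partners take in an experiment.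

Two separate open-chain molecules stand on the left, and one cyclic molecule stands on the right. The product `CC[C@@:6]1(C(C)(C)C)[CH:9]=[N:3][S:7][O:4]1` has a five-membered ring made up of two carbons, one nitrogen, one sulfur and one oxygen. Two bonds form: C9-C6 joins the carbon end of the chain to the carbonyl carbon, and S7-O4 joins the sulfur end to the carbonyl oxygen. C9-N3 drops to a double bond, and C6-O4 drops to a single bond. The formal charges on N3 and S7 are gone on the product side, where every atom is drawn neutral. C6 now bears four different groups, namely ethyl, tert-butyl, O4 and C9, and the product is drawn as one of its two mirror-image forms.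

Each reaction energy is taken between the separate, relaxed molecules of the two sides; both levels are run on one set of geometries, from B3LYP-D3(BJ)/def2-SVP; the energies are electronic, in the gas phase. From B3LYP/def2-SVP to B3LYP-D3(BJ)/def2-SVP this step's reaction energy goes from -4.9 kcal/mol to -14.3 kcal/mol; that is a shift of -9.4 kcal/mol. Among the 63 steps counted for this class, the shift has a median of -7.3 kcal/mol, eight of ten from -9.4 kcal/mol to -5.6 kcal/mol; this step, not one of those counted, lies at the lower end of that span. With a further step of this class in hand, take 7.3 kcal/mol off its reaction energy at B3LYP/def2-SVP to estimate the one at B3LYP-D3(BJ)/def2-SVP, usually to within 2.1 kcal/mol, as far as that span reaches from the median; that margin is on the change of level alone. Applied to this step, the rule turns -4.9 kcal/mol into -12.2 kcal/mol (less 7.3 kcal/mol), where B3LYP-D3(BJ)/def2-SVP gives -14.3 kcal/mol; the two values lie 2.1 kcal/mol apart, inside the margin.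

How often such an estimate holds was counted on some computed cases of the class; for further cases it may hold less often.

B3LYP-D3(BJ)/def2-SVP puts this step's reaction energy too high: on the same geometries ωB97M-V/def2-TZVP gives -24.8 kcal/mol.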